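Before any number, read the drawing: `CC(=O)[C:7]#[N+:4][S-:1].C/[CH:3]=[N:8]/c1ccc(Cl)cc1>>CC(=O)[C:7]1=[N:4][S:1][C@H:3](C)[N:8]1c1ccc(Cl)cc1`. C7 bears an acetyl group and is triply bonded to N4, which carries a formal positive charge. S1 sits on N4 and carries a formal negative charge. C3 bears a methyl group and a hydrogen and is doubly bonded to N8, which bears a chlorophenyl ring.

The step drawn here, read from left to right, is a 1,3-dipolar cycloaddition of a nitrile sulfide to an imine. Partner A is `CC(=O)[C:7]#[N+:4][S-:1]`, which bears S1, N4 and C7, and partner B is `C/[CH:3]=[N:8]/c1ccc(Cl)cc1`, which bears C3 and N8.

Two bonds form, C7-N8 and S1-C3. N8-C3 drops to a single bond. C7-N4 is drawn triple on the left and double on the right. The product carries a five-membered ring.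

That drawing leaves several things open. Does an intermediate lie between the two ends? How long are the new contacts at the saddle point, and how far has each bond come? Which partner gives electrons, and what does the distortion of each partner cost?

Take the path first: the path runs in one stage. At the saddle point, the optimised structure has lengths of 2.01 Å for C7-N8 and 2.84 Å for S1-C3 at the transition state. To judge progress, the terms need fixing: charges are IAO charges and bond orders are Wiberg bond orders in the IAO basis, at B3LYP-D3(BJ)/def2-SVP. C7-N8 has covered 32% of the way to its product bond order at the transition state, and S1-C3 has covered 20% of the way to its product bond order. The bond order of C7-N8 at the transition state, 0.35, is larger than that of S1-C3, 0.20. For the bonds already present in the partners, the same structure holds a bond order of 2.11 for C7-N4 at the transition state and a bond order of 1.66 for N8-C3.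

Where between the two ends does this structure lie? The two forming bonds have made 26% of their change in bond order on average, and this is an early transition state.

Now the direction of electron flow, the one question that the drawing cannot settle. Partner B has given up 0.10 e of charge at the transition state, and partner A has taken up 0.10 e of charge at the transition state.

Energies come next, and their terms need fixing too: unless something else is named, barriers are counted from the complex of the two partners and given in electronic energy, in the gas phase, at M06-2X/def2-TZVP//B3LYP-D3(BJ)/def2-SVP. What does it cost to bring each partner into its saddle-point shape? The electronic distortion energy of partner B at B3LYP-D3(BJ)/def2-SVP in the gas phase, 3.3 kcal/mol, is smaller than that of partner A, 15.4 kcal/mol. Against that cost stands an electronic interaction energy of -22.0 kcal/mol between the two distorted partners at the transition state at B3LYP-D3(BJ)/def2-SVP in the gas phase.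

How high is the pass itself? The calculation gives a barrier that comes to 12.9 kcal/mol in electronic energy above the complex of the two partners at M06-2X/def2-TZVP//B3LYP-D3(BJ)/def2-SVP in the gas phase.

Where does the step end? Beyond the saddle point lies a -31.1 kcal/mol reaction energy in electronic energy between the minima at the two ends of the path at M06-2X/def2-TZVP//B3LYP-D3(BJ)/def2-SVP in the gas phase.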